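`CCC[C:7]1=[C:5](C#N)[C:8](=[O:6])[C:4](=[O:2])[O:1]1>>CCC[C:7]([C:5](C#N)=[C:8]=[O:6])=[O:1].[C-:4]#[O+:2]`

`C[Si](C)(C)[C:7]1=[C:5](C#N)[C:8](=[O:6])[C:4](=[O:2])[O:1]1>>C[Si](C)(C)[C:7]([C:5](C#N)=[C:8]=[O:6])=[O:1].[C-:4]#[O+:2]`

One class holds both reactions shown: taken from left to right as drawn, either one is a loss of carbon monoxide from a furan-2,3-dione to an alpha-oxoketene.

A single group separates the two structures: C7 bears a propyl group in the propyl member and a trimethylsilyl group, attached through its silicon atom, in the trimethylsilyl member. The left-hand side of each reaction is one molecule, with a five-membered ring made up of O1, C4, C8, C5 and C7. The right-hand side is two molecules: an open-chain alpha-oxoketene, which holds C7, O1, C5, C8 and O6, and carbon monoxide, made up of C4 and O2. Two bonds break, O1-C4 and C4-C8, and the right-hand side has no ring. No two atoms unbonded on the left-hand side are bonded on the right-hand side; the bonds that are new there are new in their order. O1-C7 rises to a double bond, C8-C5 rises to a double bond and C4-O2 rises to a triple bond, while C5-C7 drops to a single bond. The changed group stands directly on C7 on both sides, an atom whose bonds to O1 and C5 change: on the left-hand side C7 is a ring atom, and on the right-hand side it is a carbonyl carbon. The group is next to O1 and C5, and C4 and C8 are further off.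

Either member's reaction energy is a difference between the separate, relaxed molecules of the two sides: right-hand side less left-hand side; reaction energies are ranked with their signs, the more negative being the lower, and not ranked at 1.0 kcal/mol or less apart; the same structures, those optimised at B3LYP-D3(BJ)/def2-SVP, are used at both levels; what is compared throughout is the electronic reaction energy in the gas phase.

At B3LYP-D3(BJ)/def2-SVP the reaction energy of the propyl member is 23.2 kcal/mol and that of the trimethylsilyl member 25.4 kcal/mol: the propyl member is lower in reaction energy by 2.2 kcal/mol.

The reaction energies at B3LYP-D3(BJ)/def2-TZVP are 16.7 kcal/mol (the propyl member) and 18.6 kcal/mol (the trimethylsilyl member): a difference of 1.9 kcal/mol, and the propyl member lies lower.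

On paper, the trimethylsilyl member's reaction forwards and the propyl member's backwards add up to an exchange, whose energy is the trimethylsilyl member's reaction energy less the propyl member's.

The shifts from B3LYP-D3(BJ)/def2-SVP to B3LYP-D3(BJ)/def2-TZVP are -6.5 kcal/mol (the propyl member) and -6.8 kcal/mol (the trimethylsilyl member); that takes the difference from +2.2 kcal/mol to +1.9 kcal/mol: a change of 0.3 kcal/mol.

From 284 reactions of this class 391 pairs were formed and counted: by size, reaction energies shift by 6.5 kcal/mol in the median and differences change by 0.3 kcal/mol; eight in ten differences change by no more than 0.7 kcal/mol; a lower member is named at B3LYP-D3(BJ)/def2-SVP in 231 pairs; at B3LYP-D3(BJ)/def2-TZVP that member stays lower in 220, gives way in none, and the call is too close in 11; this pair was itself counted for the class.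

For a pair of the class that was not counted, estimate the difference at B3LYP-D3(BJ)/def2-TZVP by the one at B3LYP-D3(BJ)/def2-SVP; eight times out of ten the two lie within 0.7 kcal/mol; of the 231 ranked pairs the ranking survives in 220; single reaction energies are shifted at least twice as much, 6.5 kcal/mol against 0.3 kcal/mol in the median; agreement between the two settings is counted; the accuracy of either level is a separate matter.

This pair: a change of 0.3 kcal/mol in the difference, within the 0.7 kcal/mol that covers eight pairs in ten; at B3LYP-D3(BJ)/def2-SVP as at B3LYP-D3(BJ)/def2-TZVP, the lower reaction energy belongs to the propyl member.

How often such an estimate holds was counted on some computed cases of the class; for further cases it may hold less often.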